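The ring of five reacting atoms in `c1csc([C:2]#[N+:9][O-:4])c1.CO/[CH:7]=[CH:1]/C>>CO[C@H:7]1[O:4][N:9]=[C:2](c2cccs2)[C@@H:1]1C` runs from C2 through N9 and O4 to C7 and C1, and returns to C2. The drawn structures show what each of these atoms carries. In `[O-:4][N+:9]#[C:2]c1cccs1`, C2 bears the thiophene ring and is triply bonded to N9; N9 has a positive formal charge and is joined to O4, which has a negative formal charge. In `C/[CH:1]=[CH:7]/OC`, C1 and C7 share a double bond, C7 bears the methoxy group and C1 bears the methyl group. The step drawn here, read from left to right, is a 1,3-dipolar cycloaddition of a nitrile oxide to an alkene. The product `CO[C@H:7]1[O:4][N:9]=[C:2](c2cccs2)[C@@H:1]1C` holds a five-membered ring made of the same atoms. Two bonds form, C2-C1 and O4-C7. C1-C7 drops to a single bond. C2-N9 is drawn as a double bond in the product, and N9 stays joined to O4. The thiophene ring stays on C2, the methoxy group on C7 and the methyl group on C1, and C1 and C7 are stereocentres as drawn.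

What the drawing leaves open is how the path runs between these structures: where the barrier stands, how high it is, and in what sequence the two new bonds arise. Unless something else is named, barriers are counted from the complex of the two partners and given in electronic energy, in the gas phase, at B3LYP-D3(BJ)/def2-SVP. By bond order is meant the Wiberg bond order in the IAO basis, by charge the IAO charge.

Two pairs of atoms are the ones to watch: C2 with C1, and O4 with C7. The point at 1% of the stretch of the path in which the bonds change has an electronic energy at B3LYP-D3(BJ)/def2-SVP in the gas phase of 10.2 kcal/mol above the complex of the two partners, with 2.56 Å for C2-C1 (bond order 0.06), 2.70 Å for O4-C7 (0.04).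

Where on this path does the transition state lie? The transition state lies at 24% of the stretch of the path in which the bonds change. How high does it stand? The calculation finds a 14.6 kcal/mol barrier in electronic energy above the complex of the two partners at B3LYP-D3(BJ)/def2-SVP in the gas phase. Next to that figure stands a 17.3 kcal/mol barrier in electronic energy above the complex of the two partners at ωB97M-V/def2-TZVP//B3LYP-D3(BJ)/def2-SVP in the gas phase. How far have the two forming bonds come at that saddle point? At the transition state the two forming bonds stand, on average, at 22% of their change in bond order; under 40% counts as early and over 60% as late, so it is early; the per cent of the stretch measures something else, the place on the way.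

In what sequence do C2-C1 and O4-C7 change: together, or one after the other? Along the path C2-C1 changes before O4-C7. At what point does each of them reach half of its change? C2-C1 reaches half of its change at 37% of the stretch of the path in which the bonds change, and O4-C7 reaches half of its change at 60% of that stretch. Along the path the bonds change in one stage.

Beyond the barrier, C2-C1 and O4-C7 are again the bonds to read. The point at 98% of the stretch of the path in which the bonds change has an electronic energy at B3LYP-D3(BJ)/def2-SVP in the gas phase of 33.0 kcal/mol below the complex of the two partners, with 1.54 Å for C2-C1 (bond order 0.96), 1.59 Å for O4-C7 (0.81). At 98% of that stretch the path is not yet at its end: the energy there lies 7.5 kcal/mol above the minimum at the product end of the path. The calculation arrives at a reaction energy that comes to -40.5 kcal/mol in electronic energy between the minima at the two ends of the path at B3LYP-D3(BJ)/def2-SVP in the gas phase. On the same geometries the more reliable ωB97M-V/def2-TZVP gives this step a reaction energy of -51.0 kcal/mol.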